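A: The bonds at stake in `COCC1(COC)C[C:2](=[O+:3][O-:8])C1>>COCC1(COC)C[C:2]2(C1)[O:3][O:8]2` are C2-O8, which forms, and C2-O3, which drops to a single bond. Nothing breaks as drawn, and the oxygen-oxygen bond stands in both structures.

B: What else differs between the two drawings?

A: In the reactant O3 carries the positive formal charge and O8 the negative one; in the product both are neutral. C2, O3 and O8 make up a three-membered ring there. C2 also stays in its four-membered carbon ring, and the ring carbon opposite it bears the two methoxymethyl groups throughout.

B: So what do we call the step?

A: As drawn, from left to right, this step is a closure of a carbonyl oxide to a dioxirane.

B: Where do the structures come from?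

A: The saddle point and the minima on both sides were optimised at B3LYP-D3(BJ)/def2-SVP, in the gas phase. Every other level here is a single point on those geometries.

B: Then the questions are plain. How high is the saddle point at that level? What do the other levels give for it? What reaction energy comes with each, and how far does each barrier lie from the geometry's own value?

A: Start with the convention: unless something else is named, an energy here is an electronic energy at B3LYP-D3(BJ)/def2-SVP in the gas phase and a barrier is counted from the reactant at its lowest located minimum. For this ring closure the calculation finds a barrier that comes to 19.3 kcal/mol in electronic energy above the reactant at its lowest located minimum at B3LYP-D3(BJ)/def2-SVP in the gas phase.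

B: And with M06-2X/def2-TZVP as the single point?

A: There the closure has a barrier that comes to 19.5 kcal/mol in electronic energy above the reactant at its lowest located minimum at M06-2X/def2-TZVP//B3LYP-D3(BJ)/def2-SVP in the gas phase.

B: Now ωB97M-V/def2-TZVP.

A: That single point yields a barrier that comes to 17.0 kcal/mol in electronic energy above the reactant at its lowest located minimum at ωB97M-V/def2-TZVP//B3LYP-D3(BJ)/def2-SVP in the gas phase.

B: Then ωB97X-D/def2-TZVP.

A: For that one the step shows a barrier that comes to 19.2 kcal/mol in electronic energy above the reactant at its lowest located minimum at ωB97X-D/def2-TZVP//B3LYP-D3(BJ)/def2-SVP in the gas phase.

B: Turn to the other end of the path, the product with its closed ring. What does the step release or cost at each level, taken in the same order?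

A: The geometry's own level gives a reaction energy of -21.5 kcal/mol in electronic energy between the reactant and the product, each at its lowest located minimum at B3LYP-D3(BJ)/def2-SVP in the gas phase. Next comes a reaction energy of -26.1 kcal/mol in electronic energy between the reactant and the product, each at its lowest located minimum at M06-2X/def2-TZVP//B3LYP-D3(BJ)/def2-SVP in the gas phase. The third value is a reaction energy of -25.0 kcal/mol in electronic energy between the reactant and the product, each at its lowest located minimum at ωB97M-V/def2-TZVP//B3LYP-D3(BJ)/def2-SVP in the gas phase. The closure ends with a reaction energy of -23.4 kcal/mol in electronic energy between the reactant and the product, each at its lowest located minimum at ωB97X-D/def2-TZVP//B3LYP-D3(BJ)/def2-SVP in the gas phase.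

B: Back to the barriers, then, each set against the geometry's own level. What is the shift for the first single point?

A: With B3LYP-D3(BJ)/def2-SVP as the reference, M06-2X/def2-TZVP//B3LYP-D3(BJ)/def2-SVP moves the barrier, counted from the reactant at its lowest located minimum, by no more than 0.2 kcal/mol, in electronic energy in the gas phase: the two values count as about the same.

B: And for the second?

A: With B3LYP-D3(BJ)/def2-SVP as the reference, ωB97M-V/def2-TZVP//B3LYP-D3(BJ)/def2-SVP gives a barrier, counted from the reactant at its lowest located minimum, that is 2.3 kcal/mol lower, in electronic energy in the gas phase.

B: And for the third?

A: With B3LYP-D3(BJ)/def2-SVP as the reference, ωB97X-D/def2-TZVP//B3LYP-D3(BJ)/def2-SVP moves the barrier, counted from the reactant at its lowest located minimum, by no more than 0.1 kcal/mol, in electronic energy in the gas phase: the two values count as about the same.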